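The question is how far along its path the saddle point of this step lies, how that goes with the reaction energy, and whether the step goes with its class.

Read from the drawn reaction, `O=[C:9]=[CH2:5].CCO[CH:3]=[CH2:8]>>CCO[C@@H:3]1[CH2:5][C:9](=O)[CH2:8]1`, the groups at the reacting atoms are these. C3 bears an ethoxy group, joined through its oxygen, and one hydrogen. C8, the other carbon of the double bond in the ethyl vinyl ether, bears two hydrogens and no other group. In the ketene, C5 is a methylene end with two hydrogens, and C9 bears the carbonyl oxygen and no hydrogen. All four reacting atoms are carbon, and the ethyl group is bonded to none of them. The left side holds two separate molecules, the ketene `C=C=O` and the ethyl vinyl ether `C=COCC`; the right side holds one, `CCOC1CC(=O)C1`. The step drawn here, read from left to right, is a [2+2] cycloaddition of a ketene with an alkene to a cyclobutanone.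

Two bonds form between the two molecules. C5-C3 is a new bond, and it joins the methylene end of the ketene to the carbon that bears the ethoxy group. C9-C8 is a new bond, and it joins the carbonyl carbon of the ketene to the methylene end of the ether. Within the ketene, C5-C9 drops to a single bond. Within the ether, C8-C3 drops to a single bond. The carbonyl group at C9 is drawn on both sides of the reaction. The drawn product has a four-membered ring. Its atoms run C3, C5, C9, C8 and back to C3. C3 and C9 are not bonded to each other: each of them is bonded to C5 and to C8. In the product, C3 still bears the ethoxy group and one hydrogen, C5 and C8 are both methylene groups of the ring, and C9 is the ketone carbon. How far have the two new bonds come at the saddle point, and which of them has come further?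

A bond's progress is the share made of its change in Wiberg bond order from end to end of the path; the energies, electronic, in the gas phase, at B3LYP-D3(BJ)/def2-SVP, count from the complex of the two partners. The step has a barrier of 19.6 kcal/mol and a reaction energy of -19.0 kcal/mol. At the saddle point C5-C3 measures 2.63 Å (bond order 0.23) and C9-C8 measures 1.71 Å (bond order 0.67). The 53 steps of its class, computed alike, have a median of 41% for how far the two forming bonds have come at the saddle point, and eight of ten lie between 26% and 49%; here it is 46% on the mean: this step lies inside that span. Of these steps the half with a reaction energy of -28.4 kcal/mol or under has its saddle points at a median of 30%, the other half at 47%: in this class the bonds have come less far at the saddle points of the more downhill steps; this step is of the less downhill half. Three classes computed alike, in the order of their median reaction energies, each with that median and with the median of how far the bonds have come at its saddle points: 158 steps of the kind a 1,3-dipolar cycloaddition of an azimine to an alkyne: -51.5 kcal/mol, 30%; this step's own class, 53 steps: -28.4 kcal/mol, 41%; 73 steps of the kind a 1,5-shift of an acyl group between the two oxygens of an enol ester of a 1,3-dicarbonyl compound: +0.3 kcal/mol, 50%. Over the steps of this step's class the bond in C5-C3's place is the further along at the saddle point in 0 of every 100, the one in C9-C8's place in 100; in 0 the two are level or no call can be made; in this step C9-C8 is the further along.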